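Student: How high is the barrier when these two molecules swap a hydrogen for an amino group, and which of the two new bonds is further along at the saddle point?

Here is the problem as it is set. The reaction is `[H]/N=[CH:7]\C.C=[CH:1][NH2:3]>>[H]/N=[C:7](\C)[NH2:3].C=[CH2:1]`. The energies are electronic energies at B3LYP-D3/TZVP in the gas phase, each side as the set optimised it, each molecule on its own: the energies and the saddle point come from the RGD1 data set, which assigned the saddle point to this reaction with a trained classifier and reports no path followed from it at a DFT level. Ours are the bond orders (Wiberg, IAO basis) and the IAO charges, at B3LYP-D3(BJ)/def2-SVP on the set's geometries. How high is the barrier, and which of C7-N3 and H7-C1 is further along at the transition state?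

Read the structures. In the reactants C7 carries H7, and C1 carries the amino nitrogen N3. In the products C7 carries N3, and C1 carries the former H7. Two bonds are new, H7-C1 forms and C7-N3 forms. Two are given up, C7-H7 breaks and N3-C1 breaks. The reacting atoms make a ring of four atoms at the transition state.

How high should such a ring lie? The forecaster reasoned that poor orbital overlap in a four-centre swap would dominate, and it reasoned that the neighbouring imine nitrogen and the terminal methylene group would give little help. It expected the cost to exceed that of a simple hydrogen transfer, since a carbon-nitrogen bond would have to be cleaved as well. The calculation gives a 75.5 kcal/mol barrier above the separate reactants. On the barrier: the blind forecast of 52.0 kcal/mol for the barrier came out 23.5 kcal/mol too low. The calculation also gives a -9.2 kcal/mol reaction energy. For the way back it gives a reverse barrier of 84.6 kcal/mol above the separate products.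

What of the two breaking bonds? The forecaster expected the hydrogen to sit roughly between its two carbons. It expected the enamine carbon-nitrogen bond to be considerably stretched as the nitrogen swung toward the imine carbon. The saddle point shows 1.45 Å for H7-C1 and 1.53 Å for C7-N3 and 1.57 Å for C7-H7 and 1.51 Å for N3-C1 at the transition state. On the bond to hydrogen: the forecast of 1.40 Å for C7-H7 came out 0.17 Å too short. On the bond to nitrogen: the forecast of 1.92 Å for N3-C1 came out 0.41 Å too long.

Now the two forming bonds. On how far each has changed: C7-N3 has made 70% of its change in bond order, and H7-C1 has made 46% of its change in bond order.

The answer: a barrier of 75.5 kcal/mol above the separate reactants at B3LYP-D3/TZVP; C7-N3 further along than H7-C1 at the transition state.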